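The bonds to be made or reduced to single bonds in the reaction `CO[CH:5]=[C:4]=O.C[C:6](F)=[C:7]=O>>CO[C@@H:5]1[C:4](=O)[C@@:6](C)(F)[C:7]1=O` include C5-C7, C4-C6, C5-C4 and C6-C7. As drawn, from left to right, this step is a [2+2] cycloaddition of two ketenes to a cyclobutane-1,3-dione. On the left stands methoxyketene, `CO[CH:5]=[C:4]=O`: C5 carries a methoxy group and one hydrogen and is doubly bonded to C4, the ketene carbon that bears an oxygen. Beside it stands a second ketene, `C[C:6](F)=[C:7]=O`: C6 carries a methyl group and a fluorine and is doubly bonded to C7, the carbon that bears the oxygen of this molecule. On the right stands a single molecule, `CO[C@H:5]1[C:7](=O)[C@:6](C)(F)[C:4]1=O`. Two bonds form between the reactants: C5-C7 joins the methoxy-bearing carbon to the oxygen-bearing carbon C7, and C4-C6 joins the oxygen-bearing carbon C4 to the fluorine-bearing carbon. No bond breaks outright. C5-C4 drops to a single bond, and C6-C7 drops to a single bond. The new four-membered ring places the ketone carbons C4 and C7 across from each other. C5 and C6, the other diagonal pair, are each drawn as a stereocentre with a defined configuration. A reaction energy is the difference between the separate, relaxed molecules of the two sides; both levels are run on one set of geometries, from B3LYP-D3(BJ)/def2-SVP; all energies are electronic energies in the gas phase. This step's reaction energy reads -36.9 kcal/mol at B3LYP/def2-SVP and -42.8 kcal/mol at B3LYP-D3(BJ)/def2-SVP; that is a shift of -5.9 kcal/mol. Among the 52 steps counted for this class, the shift has its median at -7.3 kcal/mol; -7.9 kcal/mol to -5.2 kcal/mol holds eight of ten; among those counted, this step lies inside that span. With a further step of this class in hand, take 7.3 kcal/mol off the value at B3LYP/def2-SVP, and the result estimates its reaction energy at B3LYP-D3(BJ)/def2-SVP, usually to within 2.1 kcal/mol, as far as that span reaches from the median; it is the shift's spread that the margin measures: how near either level comes to the true value is another matter. For this step the rule yields -36.9 kcal/mol less 7.3 kcal/mol, that is -44.2 kcal/mol; the value computed at B3LYP-D3(BJ)/def2-SVP is -42.8 kcal/mol, a gap of 1.4 kcal/mol, inside the margin.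

How often such an estimate holds was counted on some computed cases of the class; for further cases it may hold less often.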